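How high is the barrier of this step, and which number should I quote for it?

Start with the drawing, before any energy. `C[C:7](=[S:5])[O:9][c:8]1ccccc1-c1cccc(C#N)c1>>C[C:7]([S:5][c:8]1ccccc1-c1cccc(C#N)c1)=[O:9]` On the left, C7 carries a methyl group, a double bond to S5 and a single bond to O9. O9 is joined to C8 of a benzene ring. The ring atom next to C8 carries a second benzene ring, and that second ring bears a cyano group. On the right, S5 sits on C8 and O9 has stayed with C7. So C8-S5 forms and C8-O9 breaks. O9-C7 rises to a double bond, and C7-S5 drops to a single bond.

The step drawn here, read from left to right, is a 1,3 shift of an aryl group from oxygen to sulfur in O-aryl thiono compounds.

That leaves your question, which has several parts. How high is the saddle point? From which point is the climb counted? Does the number move when the energy method changes and the geometries stay fixed? Does a continuum solvent move it?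

A barrier means something once its setting is attached. The setting, unless another is named: electronic energy, ωB97M-V/def2-TZVP//B3LYP-D3(BJ)/def2-SVP, the gas phase, with a barrier measured from the reactant at its lowest located minimum. For this step, the calculation finds a barrier that comes to 44.0 kcal/mol in electronic energy above the reactant at its lowest located minimum at ωB97M-V/def2-TZVP//B3LYP-D3(BJ)/def2-SVP in the gas phase.

There is one molecule here, with no partners to separate. The path has its own reactant end, though, and that minimum is a starting point of its own. The count from there yields a barrier that comes to 44.0 kcal/mol in electronic energy above the minimum at the reactant end of the path at ωB97M-V/def2-TZVP//B3LYP-D3(BJ)/def2-SVP in the gas phase.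

Now keep the structures and change the energy method. With the saddle point and the minima on both sides kept as optimised at B3LYP-D3(BJ)/def2-SVP, the barrier in electronic energy above the reactant at its lowest located minimum in the gas phase comes to 41.5 kcal/mol at B3LYP-D3(BJ)/def2-SVP, 41.0 kcal/mol at B3LYP-D3(BJ)/6-31G(d), 46.0 kcal/mol at ωB97X-D/def2-SVP and 44.0 kcal/mol at ωB97M-V/def2-TZVP.

Next, compare these values one at a time with the level that produced the geometries. For the first comparison, from B3LYP-D3(BJ)/def2-SVP to B3LYP-D3(BJ)/6-31G(d)//B3LYP-D3(BJ)/def2-SVP the barrier, counted from the reactant at its lowest located minimum, moves by 0.5 kcal/mol: the two values count as about the same; both barriers are in electronic energy in the gas phase. For the second, from B3LYP-D3(BJ)/def2-SVP to ωB97X-D/def2-SVP//B3LYP-D3(BJ)/def2-SVP the barrier, counted from the reactant at its lowest located minimum, rises by 4.5 kcal/mol; both barriers are in electronic energy in the gas phase.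

Four continuum settings remain, and we can take them in turn. First, going from the gas phase to a conductor-like polarizable continuum model of acetonitrile at B3LYP-D3(BJ)/def2-SVP, in electronic energy, moves the barrier, counted from the reactant at its lowest located minimum, by 0.5 kcal/mol: the two values count as about the same. Second, going from the gas phase to the SMD (solvation model based on density) continuum model of acetonitrile at B3LYP-D3(BJ)/def2-SVP, in electronic energy, moves the barrier, counted from the reactant at its lowest located minimum, by 0.3 kcal/mol: the two values count as about the same. Third, going from the gas phase to a conductor-like polarizable continuum model of toluene at B3LYP-D3(BJ)/def2-SVP, in electronic energy, moves the barrier, counted from the reactant at its lowest located minimum, by 0.2 kcal/mol: the two values count as about the same. Fourth, going from the gas phase to the SMD (solvation model based on density) continuum model of toluene at B3LYP-D3(BJ)/def2-SVP, in electronic energy, moves the barrier, counted from the reactant at its lowest located minimum, by 0.1 kcal/mol: the two values count as about the same.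

Where does the step lead?

The step shows a -9.5 kcal/mol reaction energy in electronic energy between the minima at the two ends of the path at B3LYP-D3(BJ)/def2-SVP in the gas phase.

It also has a -10.7 kcal/mol reaction energy in electronic energy between the minima at the two ends of the path at ωB97M-V/def2-TZVP//B3LYP-D3(BJ)/def2-SVP in the gas phase.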